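Which bonds are made and which change their order in the step `O=c1o[cH:2][c:5](Cl)[cH:7][cH:6]1.COC(=O)[C:3]#[C:1]C(F)(F)F>>COC(=O)[C:3]1=[C:1](C(F)(F)F)[C@@H:6]2C(=O)O[C@H:2]1[C:5](Cl)=[CH:7]2`, and where does its barrier stand within its class? The step drawn here, read from left to right, is a Diels-Alder reaction of a 2-pyrone with an alkyne.

Two bonds have to be made, C6-C1 and C2-C3. As drawn, none breaks; the remaining changes are changes of order, at C5-C2, C6-C7 and C7-C5 in the pyrone and at C1-C3 in the alkyne.

The pyrone `O=c1o[cH:2][c:5](Cl)[cH:7][cH:6]1` is a six-membered ring of five carbons and one oxygen. C2 is bonded to the ring oxygen and bears a hydrogen. C5, its neighbour, bears the chlorine. C7 bears a hydrogen, and C6 bears a hydrogen and is bonded to the carbonyl carbon of the ring. C2 and C6 are therefore separated by C5 and C7 on one side and by the ring oxygen and the carbonyl carbon on the other.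

The alkyne `COC(=O)[C:3]#[C:1]C(F)(F)F` has its triple bond between C1 and C3. C1 bears the trifluoromethyl group and C3 bears the methyl ester group. As drawn, C1 is joined to C6, next to the carbonyl carbon, and C3 is joined to C2, next to the ring oxygen.

C6-C7 drops to a single bond, and C5-C2 drops to a single bond. C7-C5 rises to a double bond. C1-C3, a triple bond in the alkyne, is a double bond in the product.

The product `COC(=O)[C:3]1=[C:1](C(F)(F)F)[C@@H:6]2C(=O)O[C@H:2]1[C:5](Cl)=[CH:7]2` holds a new six-membered carbocycle, and the carbonyl carbon and ring oxygen now form a bridge between C6 and C2, the two bridgehead carbons, each bearing one hydrogen.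

Electronic energies in the gas phase, barriers from the separated molecules; both levels on geometries from B3LYP-D3(BJ)/def2-SVP. At B3LYP/def2-SVP this step's barrier is 21.8 kcal/mol, at B3LYP-D3(BJ)/def2-SVP 10.7 kcal/mol: a move by -11.1 kcal/mol. For that change the class's median is -9.9 kcal/mol over 163 steps computed alike; eight of ten lie between -11.0 kcal/mol and -8.7 kcal/mol; this step lies under the lower end of that span. In eight of ten or more of these steps the class's median, added to the barrier at B3LYP/def2-SVP, gave the barrier at B3LYP-D3(BJ)/def2-SVP to within 1.2 kcal/mol: on a next step of the class computed alike allow for that much. This step's own sum, 11.9 kcal/mol, misses its barrier at B3LYP-D3(BJ)/def2-SVP by 1.2 kcal/mol: within the allowance; that allowance is the span's longer side: a step can lie beyond the nearer end of the span and within the allowance; without the median added the miss is 11.1 kcal/mol; this step is itself among the 163 steps counted.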